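I look at `C/[N:9]=[N+:8](\C)[N-:5]C(C)=O` and begin at N5. It carries the acetyl group and a formal negative charge. Beside it stands N8, with a methyl group and a formal positive charge. Then comes N9, double-bonded to N8 and carrying a methyl group of its own. That makes a chain of three nitrogens, and each one bears a substituent. The two ends of the chain are plainly different.

Now the alkyne, `[CH:2]#[C:1]C1OCCO1`. C1 and C2 share the triple bond. C1 carries the cyclic acetal, a five-membered ring with two oxygens, and the acetal carbon sits directly on C1. C2 carries a hydrogen and nothing else. The two ends of the alkyne are different too. So there are two ways to lay one molecule on the other.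

I write down the first way: `CC(=O)[N-:5]/[N+:8](C)=[N:9]/C.C1COC([C:1]#[CH:2])O1>>CC(=O)[N:5]1[N:8](C)[N:9](C)[CH:2]=[C:1]1C1OCCO1`. This is path 1. N9 joins C2 and N5 joins C1. In `CC(=O)[N:5]1[C:1](C2OCCO2)=[CH:2][N:9](C)[N:8]1C` the acetal carbon hangs on the ring carbon beside the acetyl-bearing N5, and C2 with its hydrogen stands beside N9.

I write down the second way: `CC(=O)[N-:5]/[N+:8](C)=[N:9]/C.C1COC([C:1]#[CH:2])O1>>CC(=O)[N:5]1[N:8](C)[N:9](C)[C:1](C2OCCO2)=[CH:2]1`. This is path 2. N9 joins C1 and N5 joins C2. In `CC(=O)[N:5]1[CH:2]=[C:1](C2OCCO2)[N:9](C)[N:8]1C` the acetal carbon hangs on the ring carbon beside N9, and C2 with its hydrogen stands beside the acetyl-bearing N5.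

Each path makes two new bonds. In each, N9-N8 drops to a single bond. In each, the triple bond between C1 and C2 drops to a double bond. Each product has a ring of five atoms. The ring holds three nitrogens and two carbons. The atoms are the same on both paths. The pairing is the whole difference.

What would one expect from the structures alone? The forecaster reasoned that N5 would stay the nucleophilic end despite the acetyl group, and that N9 would accept electron density. It reasoned that path 2 would bring N5 to the exposed terminal carbon C2, where the accepting orbital of the alkyne would be largest. It thought that negative charge on C1 would be best tolerated beside the acetal oxygens. It thought that path 2 would also keep the acetal away from the acetyl group. On path 1, N5 would have to bond to C1, and the acetyl group and the acetal would get in each other's way. C2 would then have to take on the negative character. The forecaster expected that path 2 would have the lower barrier.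

What follows is electronic energy at ωB97M-V/def2-TZVP on geometries from B3LYP-D3(BJ)/def2-SVP in the gas phase wherever nothing else is named, with each barrier counted from the complex of the two partners. The blind forecast that path 2 would have the lower barrier does not hold: the barrier in electronic energy above the complex of the two partners at ωB97M-V/def2-TZVP//B3LYP-D3(BJ)/def2-SVP in the gas phase on path 1, 20.6 kcal/mol, and that on path 2, 20.0 kcal/mol, are about the same.

I want the gap stated on its own. The barrier in electronic energy above the complex of the two partners at ωB97M-V/def2-TZVP//B3LYP-D3(BJ)/def2-SVP in the gas phase of path 2 and that of path 1 lie 0.6 kcal/mol apart, which counts as about the same. Path 2 and path 1 lie too close to name a winner.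

Next I go to the two transition states. By bond order is meant the Wiberg bond order in the IAO basis, by charge the IAO charge, at B3LYP-D3(BJ)/def2-SVP. Where on the way do they stand? The transition state is early in both paths. And how do they compare overall? The two paths are about the same in the mean share of their change in bond order that the two forming bonds have made, the charge on N9 and the synchronicity, all at the transition state.

What differs, then? I take the atoms that meet. On path 1, C1 meets N5 and C2 meets N9. There I read -0.26 e on N5 at the transition state of path 1, -0.19 e on C2 and -0.06 e on C1. On path 2, C2 meets N5 and C1 meets N9. There I read -0.23 e on N5 at the transition state of path 2, -0.09 e on C1 and -0.16 e on C2. One atom I can set directly beside itself is N5. The charge on N5 at the transition state of path 1, -0.26 e, is more negative than that at the transition state of path 2, -0.23 e.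

Now the far end of each path, the finished ring. The reaction energy in electronic energy between the minima at the two ends of the path at ωB97M-V/def2-TZVP//B3LYP-D3(BJ)/def2-SVP in the gas phase on path 1, -49.4 kcal/mol, and that on path 2, -50.1 kcal/mol, are about the same.

One last look at the barriers, now at the level that built the geometries. Path 1 has a 16.3 kcal/mol barrier in electronic energy above the complex of the two partners at B3LYP-D3(BJ)/def2-SVP in the gas phase on path 1. Path 2 has a 15.5 kcal/mol barrier in electronic energy above the complex of the two partners at B3LYP-D3(BJ)/def2-SVP in the gas phase on path 2.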